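`C[Si](C)(C)C[C@@H:2]1[C:1](=O)[CH:4]=[C:6]1Cl`

C1-C2 is the one bond that breaks in `C[Si](C)(C)C[C@@H:2]1[C:1](=O)[CH:4]=[C:6]1Cl>>C[Si](C)(C)C/[CH:2]=[C:6](/Cl)[CH:4]=[C:1]=O`. Around it the double bonds move: C1-C4 rises to a double bond, C6-C2 rises to a double bond, and C4-C6 drops to a single bond. The drawn reactant holds a four-membered ring with a ketone group in it and a chlorine on its double bond. C1 carries the oxygen, C2 the trimethylsilylmethyl group and C6 the chlorine. As drawn, from left to right, this step is an electrocyclic ring opening of a cyclobutenone to a vinylketene. The step passes over a saddle point, and a barrier is a number attached to that point. How high is it? From which starting point is it counted, what becomes of the number when the level of theory changes, and what does a continuum medium do to it?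

Unless something else is named, an energy here is an electronic energy at ωB97M-V/def2-TZVP on geometries from B3LYP-D3(BJ)/def2-SVP in the gas phase, and a barrier is counted from the reactant at its lowest located minimum. For the saddle point of this step, the calculation gives a 30.7 kcal/mol barrier in electronic energy above the reactant at its lowest located minimum at ωB97M-V/def2-TZVP//B3LYP-D3(BJ)/def2-SVP in the gas phase. The same saddle point also carries a 29.3 kcal/mol barrier in electronic energy above the minimum at the reactant end of the path at ωB97M-V/def2-TZVP//B3LYP-D3(BJ)/def2-SVP in the gas phase.

Now the structures stay put and the level of theory changes. The barrier in electronic energy above the reactant at its lowest located minimum in the gas phase, always with the saddle point and the minima on both sides as optimised at B3LYP-D3(BJ)/def2-SVP, comes to 27.2 kcal/mol at B3LYP-D3(BJ)/def2-SVP, 28.0 kcal/mol at B3LYP/6-31G(d), 30.3 kcal/mol at PBE0-D3(BJ)/def2-SVP, 28.5 kcal/mol at PBE0-D3(BJ)/def2-TZVP and 30.7 kcal/mol at ωB97M-V/def2-TZVP. Three of these levels can also be read as shifts against the level that produced the geometries. With B3LYP-D3(BJ)/def2-SVP as the reference, B3LYP/6-31G(d)//B3LYP-D3(BJ)/def2-SVP moves the barrier, counted from the reactant at its lowest located minimum, by no more than 0.8 kcal/mol, which counts as about the same, in electronic energy in the gas phase. Next, with B3LYP-D3(BJ)/def2-SVP as the reference, PBE0-D3(BJ)/def2-SVP//B3LYP-D3(BJ)/def2-SVP gives a barrier, counted from the reactant at its lowest located minimum, that is 3.1 kcal/mol higher, in electronic energy in the gas phase. Then, with B3LYP-D3(BJ)/def2-SVP as the reference, PBE0-D3(BJ)/def2-TZVP//B3LYP-D3(BJ)/def2-SVP gives a barrier, counted from the reactant at its lowest located minimum, that is 1.3 kcal/mol higher, in electronic energy in the gas phase.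

The medium is the last thing varied here, through three continuum treatments. Going from the gas phase to a conductor-like polarizable continuum model of acetonitrile at B3LYP-D3(BJ)/def2-SVP, in electronic energy, moves the barrier, counted from the reactant at its lowest located minimum, by 0.9 kcal/mol, which counts as about the same. Next, going from the gas phase to a conductor-like polarizable continuum model of toluene at B3LYP-D3(BJ)/def2-SVP, in electronic energy, moves the barrier, counted from the reactant at its lowest located minimum, by 0.5 kcal/mol, which counts as about the same, and going from the gas phase to the SMD (solvation model based on density) continuum model of toluene at B3LYP-D3(BJ)/def2-SVP, in electronic energy, moves the barrier, counted from the reactant at its lowest located minimum, by 0.6 kcal/mol, which counts as about the same.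

Where does the step lead? The path ends at `C[Si](C)(C)C/[CH:2]=[C:6](/Cl)[CH:4]=[C:1]=O`, an open chain with the ketene group at C1 and the new double bond between C2 and C6. The step has a reaction energy of -3.5 kcal/mol in electronic energy between the minima at the two ends of the path at B3LYP-D3(BJ)/def2-SVP in the gas phase. It also has a reaction energy of -2.3 kcal/mol in electronic energy between the minima at the two ends of the path at ωB97M-V/def2-TZVP//B3LYP-D3(BJ)/def2-SVP in the gas phase.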